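The forecaster had the drawings to work from: two structures, the bonds marked to change, the level and the medium. Every number from the calculation was hidden from it.

Here is the step as drawn: `C[N:6](C)Cc1ccccc1Cl.[CH3:3][Br:4]>>C[N+:6](C)(Cc1ccccc1Cl)[CH3:3].[Br-:4]`. The step drawn here, read from left to right, is a Menshutkin reaction (an amine with an alkyl halide). Partner A is `C[N:6](C)Cc1ccccc1Cl`, which bears N6, and partner B is `[CH3:3][Br:4]`, which bears C3 and Br4.

Read the drawing the plain way. N6 carries two methyl groups and a benzyl arm, and the ring of that arm has a chlorine on the carbon next to the one bearing the arm. C3 is a methyl carbon with Br4 as its one other heavy neighbour. On the right of the arrow N6 has four carbons on it and a formal positive charge, and Br4 stands alone as bromide with a formal negative charge. So N6-C3 forms and C3-Br4 breaks, and two neutral molecules end up as a pair of ions.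

From these drawings the forecaster reasoned that N6 would attack C3 from the back and drive out bromide in a single substitution. It reasoned that a polar medium would stabilise the ions as they developed and would ease the climb. The forecaster thought the lone pair on N6 would stay out of conjugation with the ring. It argued that the ring chlorine would then act only by induction and by the room it took up near the benzyl arm. Both effects should make this amine slightly less nucleophilic than a plain alkyl amine. The methyl carbon should give N6 an open approach, and the benzyl arm could rotate away. The forecaster reasoned that bringing two separate molecules together would add an entropic cost to the barrier. The forecaster concluded that these effects would come together in a single figure for the barrier. The forecaster expected a nearly synchronous exchange with the charge only partly developed. It concluded that the transition state would be central, leaning to neither end. It also expected a definite stretched length for each of N6-C3 and C3-Br4 at that point.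

Now to the calculation, geometry ahead of energy. The path runs in one stage.

Take the bond that has to go. Partner B in the calculation has C3-Br4 at 1.98 Å at the reactant end of the path. The saddle point has C3-Br4 at 2.33 Å at the transition state. The forecast of 2.45 Å for C3-Br4 came out 0.12 Å too long, which counts as a hit.

Turn to the bond being made. The product has N6-C3 at 1.50 Å at the product end of the path. The optimised saddle point has N6-C3 at 2.23 Å at the transition state. The forecast of 2.10 Å for N6-C3 came out 0.13 Å too short, which counts as a hit. For the line through C3, the same structure has an angle N6-C3-Br4 of 180° at the transition state.

Next come the bond orders. The bond orders are of Wiberg's kind, in the IAO basis and the charges are IAO charges, at B3LYP-D3(BJ)/ma-def2-SVP (with p functions on hydrogen). The saddle point carries N6-C3 with a bond order of 0.29 at the transition state and C3-Br4 with a bond order of 0.60. N6-C3 has made 30% of its change in bond order, and C3-Br4 has made 39% of its change in bond order. On average the two forming and breaking bonds stand at 34% of their change in bond order, with a synchronicity of 0.88 at the transition state. As for where the saddle point sits on the path, the blind forecast that the transition state would be central does not hold: the saddle point is early.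

Which way does the electron flow run between the two partners? Partner A offers the HOMO of partner A at -6.0 eV at B3LYP-D3(BJ)/ma-def2-SVP (with p functions on hydrogen), and partner B offers the LUMO of partner B at -0.6 eV at B3LYP-D3(BJ)/ma-def2-SVP (with p functions on hydrogen). The gap from the HOMO of partner B to the LUMO of partner A at B3LYP-D3(BJ)/ma-def2-SVP (with p functions on hydrogen), 7.0 eV, is larger than the gap from the HOMO of partner A to the LUMO of partner B at B3LYP-D3(BJ)/ma-def2-SVP (with p functions on hydrogen), 5.4 eV. Partner A has given up 0.25 e of charge at the transition state, and partner B has taken up 0.25 e of charge at the transition state.

That leaves the question I care about most as someone who makes things: what the step costs. What follows is free energy (harmonic, 1 M) at ωB97M-V/def2-TZVP on geometries from B3LYP-D3(BJ)/ma-def2-SVP (with p functions on hydrogen) in a conductor-like polarizable continuum model of acetonitrile wherever nothing else is named, with each barrier counted from the separated molecules; the geometries were optimised in that medium too. Pulling the saddle point apart into its two partners tells me who pays. The 0.3 kcal/mol of electronic energy to distort partner A, the 14.4 kcal/mol of electronic energy to distort partner B and the electronic interaction energy of -10.4 kcal/mol between them add up to the barrier of 4.3 kcal/mol in electronic energy above the separated molecules at B3LYP-D3(BJ)/ma-def2-SVP (with p functions on hydrogen) in a conductor-like polarizable continuum model of acetonitrile. The overall step comes with a reaction energy of -14.8 kcal/mol in free energy (harmonic, 1 M) between the separate, relaxed molecules of the two sides at ωB97M-V/def2-TZVP//B3LYP-D3(BJ)/ma-def2-SVP (with p functions on hydrogen) in a conductor-like polarizable continuum model of acetonitrile. For the full climb in free energy, the calculation gives a barrier of 20.8 kcal/mol in free energy (harmonic, 1 M) above the separated molecules at ωB97M-V/def2-TZVP//B3LYP-D3(BJ)/ma-def2-SVP (with p functions on hydrogen) in a conductor-like polarizable continuum model of acetonitrile. The blind forecast of 23.0 kcal/mol for the barrier in free energy (harmonic, 1 M) above the separated molecules at ωB97M-V/def2-TZVP//B3LYP-D3(BJ)/ma-def2-SVP (with p functions on hydrogen) in a conductor-like polarizable continuum model of acetonitrile came out 2.2 kcal/mol too high.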